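Question: how does the barrier for the closure of `C/[CH:2]=[C:1](O)\[C:9](N)=[CH:6]/O` to `CC1C(O)=C(N)C1O` move when the energy is taken again at other levels of theory?

Start from the structures as drawn. The reactant is an open chain of four reacting carbons, C2, C1, C9 and C6, written with labels as `C/[CH:2]=[C:1](O)\[C:9](N)=[CH:6]/O`. C2 is a chain end that carries a methyl group and one hydrogen. Its neighbour C1 bears a hydroxyl group. C9 bears an amino group, and the other chain end, C6, carries a hydroxyl group and one hydrogen. In the product `C[CH:2]1[CH:6](O)[C:9](N)=[C:1]1O` the two ends are joined. The bond C6-C2 forms. C1-C2 drops to a single bond, C9-C6 drops to a single bond, and C1-C9 rises to a double bond. At the saddle point the reacting atoms form a ring of four atoms.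

The saddle point and the minima on both sides were optimised at B3LYP-D3(BJ)/def2-SVP, and every other level is a single point on those geometries. Two things are open. How high is the barrier at each level? By how much does each of the other levels move it against the level of the geometries?

As a convention, energies are given in electronic energy at B3LYP-D3(BJ)/def2-SVP in the gas phase, unless something else is named, and a barrier is counted from the minimum at the reactant end of the path. The calculation gives a barrier of 50.5 kcal/mol in electronic energy above the minimum at the reactant end of the path at B3LYP-D3(BJ)/def2-SVP in the gas phase. The same functional with its dispersion term left out gives a barrier of 50.3 kcal/mol in electronic energy above the minimum at the reactant end of the path at B3LYP/def2-SVP//B3LYP-D3(BJ)/def2-SVP in the gas phase. The next functional, with its own basis set, gives a barrier of 53.8 kcal/mol in electronic energy above the minimum at the reactant end of the path at M06-2X/def2-TZVP//B3LYP-D3(BJ)/def2-SVP in the gas phase. The last functional of the series gives a barrier of 52.0 kcal/mol in electronic energy above the minimum at the reactant end of the path at ωB97M-V/def2-TZVP//B3LYP-D3(BJ)/def2-SVP in the gas phase.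

Now the shifts, in the same order of levels. According to the calculation, at B3LYP-D3(BJ)/def2-SVP, in electronic energy, the D3(BJ) dispersion term moves the barrier, counted from the minimum at the reactant end of the path, by 0.3 kcal/mol, which counts as about the same. Next, going from B3LYP-D3(BJ)/def2-SVP to M06-2X/def2-TZVP//B3LYP-D3(BJ)/def2-SVP, in electronic energy in the gas phase, raises the barrier, counted from the minimum at the reactant end of the path, by 3.3 kcal/mol. Finally, going from B3LYP-D3(BJ)/def2-SVP to ωB97M-V/def2-TZVP//B3LYP-D3(BJ)/def2-SVP, in electronic energy in the gas phase, raises the barrier, counted from the minimum at the reactant end of the path, by 1.4 kcal/mol.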